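In the reaction `C/[C:8]([N:5]=[CH2:9])=[CH:1]\N>>C[C:8]1=[N:5][CH2:9][CH:1]1N`, a methyl group sits on C8, an amino group and one hydrogen sit on C1, two hydrogens sit on the end carbon C9, and N5 stands between C8 and C9 and bears no hydrogen. The class of this step gathers steps that start from one molecule, drawn from a public data set and recomputed at one level, in each of which, as here, a carbon-carbon bond forms, a carbon-nitrogen single bond becomes a double bond, a carbon-carbon double bond becomes a single bond and a carbon-nitrogen double bond becomes a single bond. In the steps of one class the same bonds change and the same ones share an atom; the members have at most 10 non-hydrogen atoms.

What is the starting molecule? It is an open chain of four reacting atoms, in the sequence C9, N5, C8, C1, with the double bonds C9-N5 and C8-C1 on either side of the single bond C8-N5. C9 is a methylene end, and C1 is the end that carries the amino group. Across the C8-C1 double bond, the amino group lies on one side with the methyl group, and N5 lies on the other with the hydrogen of C1.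

Which bonds change? The two ends of the chain join: C1-C9 is the new bond. C8-C1 drops to a single bond, C9-N5 drops to a single bond, and C8-N5 rises to a double bond.

What is new in the product? It holds a four-membered ring. In it, C8 bears the methyl group and its double bond to N5, C1 bears the amino group and one hydrogen, and C9 is a ring methylene bonded to C1 and N5.

One level throughout, B3LYP-D3(BJ)/def2-SVP, gas phase, geometries and harmonic frequencies included; in this class one molecule passes through the saddle point; each barrier is taken from the minimum at the reactant end of the path. Zero-point energy is what a molecule's vibrations keep at absolute zero; a barrier takes in its change from starting point to saddle point. This step's barrier goes from 31.3 kcal/mol in electronic energy to 30.7 kcal/mol with zero-point energy: by -0.6 kcal/mol. 190 of this class's steps give a median correction of -0.9 kcal/mol; their middle four fifths span -1.7 kcal/mol to -0.4 kcal/mol; the step told here lies inside that range. With only the electronic barrier of a further step in hand: take off 0.9 kcal/mol, keep 0.8 kcal/mol as margin; at least four of five counted steps lay inside. Tried on this step: 31.3 kcal/mol with 0.9 kcal/mol taken off comes to 30.4 kcal/mol; the calculation gives 30.7 kcal/mol: 0.3 kcal/mol off, inside the margin.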